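Which bonds change in this step, and how high is its barrier?

In `O=[S:4]1(=O)[CH2:5][CH:9]=[CH:10][C:3](Oc2ccccc2)=[CH:7][CH2:6]1>>O=[S:4]=O.c1ccc(O/[C:3](=[CH:10]/[CH:9]=[CH2:5])[CH:7]=[CH2:6])cc1`, S4 carries two oxygen atoms and stands between two methylene carbons, C5 and C6. Each of these two carbons bears two hydrogens, and next to them stand C9 and C7, each with one hydrogen. As drawn, from left to right, this step is a cheletropic loss of sulfur dioxide from a 2,7-dihydrothiepine 1,1-dioxide to a hexa-1,3,5-triene whose middle double bond is cis along the chain.

Follow the ring of the reactant from C5 and you meet C9, C10, C3, C7 and C6, which with S4 makes seven ring atoms. Its two carbon-carbon double bonds are C9-C10 and C3-C7, and the single bond C10-C3 joins them. C3 carries the one substituent on the carbon skeleton, a phenoxy group, bound through its oxygen to an unsubstituted benzene ring. C10 also bears one hydrogen. C3 lies three bonds from S4 by way of C7 and C6, and four bonds by way of C10, C9 and C5, so C5 and C6 are different carbons.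

C5-S4 breaks and C6-S4 breaks in the same step. C5-C9 rises to a double bond, C10-C3 rises to a double bond, and C7-C6 rises to a double bond. C9-C10 drops to a single bond, and C3-C7 drops to a single bond. What is new in the products is a free sulfur dioxide, in which S4 bears two oxygens alone, and an open chain of six carbons whose ends, C5 and C6, are methylene carbons bearing a double bond in place of the bond to sulfur.

Both barriers count from the reactant at its lowest located minimum, at B3LYP-D3(BJ)/def2-SVP, with geometries and harmonic frequencies of that level, as an ideal gas at 298.15 K and 1 atm; in this class one molecule passes through the saddle point. Zero-point energy, thermal enthalpy and entropy all change on the way up; the first two changes, and minus the temperature times the third, make the electronic barrier a free energy of activation. For this step the calculation gives 19.2 kcal/mol in electronic energy and 15.4 kcal/mol in free energy: its correction is -3.8 kcal/mol. A lone molecule gives up neither its translation nor much of its rotation on the way up, so the entropy term stays small: -1.8 kcal/mol. -4.0 kcal/mol is the median correction over 109 of the class's steps, and -4.7 kcal/mol to -3.1 kcal/mol holds four in five of them; the step told here lies inside that range. With 4.0 kcal/mol taken off, the electronic barrier met the barrier in free energy within 0.9 kcal/mol in at least four of five counted steps; the same serves for a further step of the class. Applied here the rule yields 15.2 kcal/mol, the calculation 15.4 kcal/mol; that leaves 0.2 kcal/mol, which is inside the margin.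

How often such an estimate holds was counted on some computed cases of the class; for further cases it may hold less often.

With the geometries unchanged, a better level, ωB97M-V/def2-TZVP, gives this step an electronic barrier of 36.2 kcal/mol.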